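The case under discussion is the rearrangement of a single molecule, `C=C(N)/[C:8](N)=[C:6](/[C:9]#N)[NH2:4]>>C=C(N)[C:8](N)([C:9]#N)[C-:6]=[NH2+:4]`. The steps of one class all share one pattern of changing bonds between the same elements; in this step a carbon-carbon bond forms, a carbon-carbon bond breaks, a carbon-nitrogen single bond becomes a double bond and a carbon-carbon double bond becomes a single bond; the members are steps that start from one molecule, taken from a public data set and computed anew. The sorting looks at the changing bonds and at which of them share an atom, at nothing beyond in the molecule; the members hold up to 10 non-hydrogen atoms.

C8-C9 has to be made and C6-C9 has to be broken; C6-N4 rises to a double bond and C6-C8 drops to a single bond. The reactant is an open chain of four carbons with two carbon-carbon double bonds, one at a methylene end and one between C8 and C6. The carbon next to the methylene end bears an amino group and is joined to C8. C8 bears an amino group of its own. C6 bears the amino nitrogen N4 and the cyano group, whose carbon is C9. Neither C6 nor C8 carries a hydrogen in the reactant. At the saddle point C6, C8 and C9 form a three-membered ring, and N4 lies outside it. In the product C8 is a saturated carbon with four neighbours: its amino group, the amino-bearing vinyl unit, C6 and the cyano carbon C9. C6 has two neighbours, C8 and N4, and carries a formal negative charge; N4 bears two hydrogens and a formal positive charge.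

The two barriers told here count from the minimum at the reactant end of the path; in this class one molecule passes through the saddle point; all at B3LYP-D3(BJ)/def2-SVP in the gas phase, the geometries and harmonic frequencies too. Zero-point energy is what a molecule's vibrations keep at absolute zero; a barrier takes in its change from starting point to saddle point. This step's barrier is 64.9 kcal/mol in electronic energy and 63.1 kcal/mol with zero-point energy: a correction of -1.8 kcal/mol. Over 110 counted steps of the class: a median correction of -2.0 kcal/mol, -2.6 kcal/mol to -1.6 kcal/mol for four in five; this step's correction lies inside that range. Taking 2.0 kcal/mol off the electronic barrier of each of these steps gave the one with zero-point energy to within 0.6 kcal/mol in at least four cases in five: the margin to keep. Applied here the rule yields 62.9 kcal/mol, the calculation 63.1 kcal/mol; that leaves 0.2 kcal/mol, which is inside the margin.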